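`C[C:4](C(=[OH+])/[CH:8]=[CH:2]/c1ccccc1)=[CH2:6]`

The bonds to watch are C6-C2, C6-C4 and C8-C2, in this step: `C[C:4](C(=[OH+])/[CH:8]=[CH:2]/c1ccccc1)=[CH2:6]>>C[C+:4]1C(O)=[CH:8][C@H:2](c2ccccc2)[CH2:6]1`. The step drawn here, read from left to right, is a Nazarov cyclisation. The reactant is a ketone protonated on oxygen, and it carries one positive charge, drawn on that oxygen, which also bears one hydrogen. The carbon attached to this oxygen has no label and carries two alkene arms. One arm runs through C4, which bears a methyl group and is double-bonded to C6, a bare methylene end. The other arm runs through C8, which bears one hydrogen and is double-bonded to C2, and C2 bears one hydrogen and a phenyl group. C6 and C2 are the two ends of this chain, and in the reactant they are unconnected. Five carbons lie along the path from C6 through C4, the carbon attached to oxygen and C8 to C2, so joining the ends closes a ring. C6-C2 forms between those ends. C6-C4 drops to a single bond, and C8-C2 drops to a single bond. The product has a new ring of five carbons, with the methyl and phenyl groups outside it. C6 is now a ring methylene, C2 holds its hydrogen and phenyl group with a defined configuration as drawn, and C4 bears the positive charge beside its methyl group. The carbon attached to oxygen now bears a neutral hydroxyl group and a double bond to C8. Counted from the reactant at its lowest located minimum: electronic energies, gas phase, geometries from B3LYP-D3(BJ)/def2-SVP throughout. The barrier of this step: 19.7 kcal/mol at M06-2X/def2-TZVP; 18.1 kcal/mol at ωB97M-V/def2-TZVP; the move, -1.6 kcal/mol. That move has a median of -0.7 kcal/mol in its class (73 steps computed alike) and runs from -1.6 kcal/mol to -0.3 kcal/mol in eight of ten: this step lies at the lower edge of that span. For a next step of this class computed alike: add the class's median to the barrier at M06-2X/def2-TZVP and allow for 0.9 kcal/mol: in eight of ten or more of these steps the sum lay that near the barrier at ωB97M-V/def2-TZVP. On this step itself 19.7 kcal/mol with the median added gives 19.0 kcal/mol, 0.9 kcal/mol from the 18.1 kcal/mol at ωB97M-V/def2-TZVP: within that allowance; without the median added the miss is 1.6 kcal/mol; this step is itself among the 73 steps counted.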